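`N[C:4](=O)[CH2:9][CH2:6]O`

Bonds to make and break, by label: C4-H6, C6-H6 and C4-C9, all in `N[C:4](=O)[CH2:9][CH2:6]O>>O[CH:6]=[CH2:9].N[CH:4]=O`. A carbon-hydrogen bond forms, a carbon-carbon bond breaks, a carbon-hydrogen bond breaks and a carbon-carbon single bond becomes a double bond: this step and the other members of its class, steps that start from one molecule, taken from two public data sets and computed anew, share this pattern of bonds. Membership goes by the changing bonds and by which of them share an atom, not by what else the molecule bears; the largest member has 10 non-hydrogen atoms. The reactant `N[C:4](=O)[CH2:9][CH2:6]O` is one open chain of three carbons, with a heteroatom-bearing group at each end. C4 is the amide carbon: it carries the carbonyl oxygen and the amino group, and its one link to the rest of the chain is C4-C9. C9 is a methylene carbon with two hydrogens, sitting between C4 and C6. C6 carries the hydroxyl group and two hydrogens, and H6 is one of those two. C6 and C4 are not bonded to each other in the reactant; C9 stands between them. H6 leaves C6 and lands on C4, so C6-H6 breaks and C4-H6 forms. C4-C9 breaks, and that cuts the one molecule into two. C9-C6 rises to a double bond. Vinyl alcohol `[CH2:9]=[CH:6]O` is the resulting enol, with its hydroxyl group on C6, and formamide `N[CH:4]=O` is the other product, with the former H6 on C4 in place of C9. At the saddle point the reacting atoms C4, C9, C6 and H6 form a ring of four atoms. Counted from the minimum at the reactant end of the path: electronic energies, gas phase, geometries from B3LYP-D3(BJ)/def2-SVP throughout. 90.3 kcal/mol at B3LYP/def2-SVP, 89.7 kcal/mol at B3LYP-D3(BJ)/def2-SVP: this step's barrier moves by -0.6 kcal/mol between the two. That move has a median of -0.2 kcal/mol in its class (309 steps computed alike) and runs from -0.6 kcal/mol to +0.3 kcal/mol in eight of ten: this step lies at the lower edge of that span. The class's median move, -0.2 kcal/mol, is small: what counts on a next step of this class computed alike is the allowance: the barrier at B3LYP/def2-SVP with the median added came within 0.5 kcal/mol of the barrier at B3LYP-D3(BJ)/def2-SVP in eight of ten or more of these steps. Taken as it is, this step's barrier at B3LYP/def2-SVP misses the one at B3LYP-D3(BJ)/def2-SVP by 0.6 kcal/mol; with the median added it reads 90.1 kcal/mol and misses by 0.4 kcal/mol: within the allowance. The 309 steps counted include this step.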